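`C/[N:6]=[N+:3](\C)[N-:8]C(=O)C(F)F.C[C:4]#[CH:5]>>C[N:6]1[N:3](C)[N:8](C(=O)C(F)F)[CH:5]=[C:4]1C`

`C/[N:6]=[N+:3](\C)[N-:8]C(=O)C(F)F.N#CC[C:4]#[CH:5]>>C[N:6]1[N:3](C)[N:8](C(=O)C(F)F)[CH:5]=[C:4]1CC#N`

The pair shown is made of two reactions of a single class: each time, from left to right as drawn, a 1,3-dipolar cycloaddition of an azimine to an alkyne.

One thing is swapped between the two drawings: the methyl group on C4 of the methyl member is a cyanomethyl group on C4 of the cyanomethyl member. The left-hand side of each reaction holds two separate molecules. One is the same azimine in both, a chain of three nitrogens: N6 carries a methyl group and a double bond to N3, N3 carries a methyl group and the formal positive charge, and N8 carries the difluoroacetyl group and the formal negative charge. The other is a terminal alkyne, with C4 triple-bonded to C5 and a hydrogen on C5. The right-hand side of each reaction is one molecule, a five-membered ring made of N6, N3, N8, C5 and C4, with no formal charges. Two bonds are new on that side: N6-C4 and N8-C5. N6-N3 drops to a single bond, and C4-C5 is a double bond there, where the left-hand side has a triple bond. No pair of atoms loses its bond altogether. The changed group stands on C4, an atom whose bonds change: on the left-hand side C4 is an alkyne carbon, on the right-hand side the ring carbon bonded to N6 and C5. In the cyanomethyl member a methylene carbon makes the link to C4, and the cyano group stands on that methylene carbon, one atom away from C4.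

Gas phase and electronic energy are common to the four reaction energies; structures are not part of the comparison: reactants and products are those optimised at B3LYP-D3(BJ)/def2-SVP for both levels; one definition serves both members: right-hand side less left-hand side, taken between the separate, relaxed molecules of the two sides; lower means more negative or less positive, and a lower member is named only where the two differ by more than 1.0 kcal/mol.

For the reaction energy at B3LYP-D3(BJ)/def2-SVP the calculation returns -62.0 kcal/mol for the methyl member and -68.2 kcal/mol for the cyanomethyl member; the cyanomethyl member's reaction energy is the lower of the two, by 6.2 kcal/mol.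

The reaction energies at B3LYP-D3(BJ)/def2-TZVP are -52.1 kcal/mol (the methyl member) and -57.2 kcal/mol (the cyanomethyl member); the difference comes to 5.1 kcal/mol, and the lower value belongs to the cyanomethyl member.

Subtracting the methyl member's reaction energy from the cyanomethyl member's gives the energy of a formal exchange: the cyanomethyl member's reaction forwards, the methyl member's backwards.

The methyl member's reaction energy shifts by +9.9 kcal/mol between B3LYP-D3(BJ)/def2-SVP and B3LYP-D3(BJ)/def2-TZVP; the cyanomethyl member's shifts by +11.0 kcal/mol; the difference reads -6.2 kcal/mol at B3LYP-D3(BJ)/def2-SVP and -5.1 kcal/mol at B3LYP-D3(BJ)/def2-TZVP and so changes by 1.1 kcal/mol.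

From 390 reactions of this class 590 pairs were formed and counted: a pair's difference changes by a median of 1.1 kcal/mol, against 9.5 kcal/mol for a reaction energy alone, both as sizes; in eight pairs out of ten the change is 1.8 kcal/mol or less; of 463 pairs with a lower member at B3LYP-D3(BJ)/def2-SVP, that member is still the lower at B3LYP-D3(BJ)/def2-TZVP in 425, the other one in none, and the call is too close in 38; this pair is one of the pairs counted for the class.

For one more pair from the class, carry the difference at B3LYP-D3(BJ)/def2-SVP over unchanged; eight times out of ten the difference at B3LYP-D3(BJ)/def2-TZVP lies within 1.8 kcal/mol of that; the lower member stays the lower in 425 of 463 pairs that can be ranked; a difference changes by 1.1 kcal/mol in the median, a reaction energy on its own shifts by 9.5 kcal/mol: at least twice as much; the counts compare one setting with the other and give no verdict on either level.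

This pair's own difference changes by 1.1 kcal/mol between the two settings, within the rule's 1.8 kcal/mol; at B3LYP-D3(BJ)/def2-SVP as at B3LYP-D3(BJ)/def2-TZVP, the lower reaction energy belongs to the cyanomethyl member.

How often such an estimate holds was counted on some computed cases of the class; for further cases it may hold less often.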